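In `O/[N:8]=[CH:2]/[N:7]1C[CH2:3]1>>O[N:8]1[CH:2]=[N:7]C[CH2:3]1`, the reactant carries a hydroxyl group on N8 and a single hydrogen on C2, and the neighbour of C2 on its other side is N7, the nitrogen of an aziridine ring. The bonds that change in this step: a carbon-nitrogen bond forms, a carbon-nitrogen bond breaks, a carbon-nitrogen single bond becomes a double bond and a carbon-nitrogen double bond becomes a single bond; the members of its class, steps that start from one molecule, drawn from a public data set and recomputed here, share this pattern. Of a structure only the changing bonds, and which of them have an atom in common, decide on membership; 9 non-hydrogen atoms is the largest member's size.

The reactant is a single molecule with a single ring: N7, C3 and an unlabelled methylene carbon make up the three-membered ring. N7 bears no hydrogen, and its three bonds are to C2 and to the two ring carbons. C3 is a methylene carbon, bonded to N7 and to the unlabelled methylene carbon. N8 has two neighbours, the hydroxyl oxygen and C2. In this step C3-N8 forms. C3-N7 breaks, so the three-membered ring opens. C2-N7 rises to a double bond, and N8-C2 drops to a single bond. At the saddle point, the reacting atoms C3, N7, C2 and N8 form a ring of four atoms. The product holds a new five-membered ring, in which N8 bears the hydroxyl group, C2 and C3.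

The two barriers are taken from the minimum at the reactant end of the path; one level serves throughout, B3LYP-D3(BJ)/def2-SVP in the gas phase, for geometries and harmonic frequencies too; in this class one molecule passes through the saddle point. A barrier with zero-point energy is the electronic barrier plus the change in the energy that vibrations retain at absolute zero. This step's barrier goes from 45.6 kcal/mol in electronic energy to 43.6 kcal/mol with zero-point energy: by -2.0 kcal/mol. 76 steps counted for the class: a median correction of -2.2 kcal/mol, four in five between -3.1 kcal/mol and -1.5 kcal/mol; this step's correction lies inside that range. With 2.2 kcal/mol taken off, the electronic barrier met the barrier with zero-point energy within 0.9 kcal/mol in at least four of five counted steps; the same serves for a further step of the class. Here: 45.6 kcal/mol less 2.2 kcal/mol leaves 43.4 kcal/mol, against 43.6 kcal/mol computed: 0.2 kcal/mol apart, inside the margin.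

How often such an estimate holds was counted on some computed cases of the class; for further cases it may hold less often.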